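Which bonds have to be made and broken in `COC[CH2:8][OH:6].C1CC[C:1](=[O:2])C1>>COC[CH:8]=[O:6].C1CC[CH:1]([OH:2])C1`? Two bonds form, H8-C1 and H6-O2, and two break, H8-C8 and O6-H6. As drawn, from left to right, this step is an uncatalysed transfer of two hydrogens from an alcohol to a carbonyl group.

What are you looking at on the left? The alcohol `COC[CH2:8][OH:6]` is an open chain of five heavy atoms: a methyl group, an ether oxygen, a methylene carbon, then C8, then O6. C8 carries H8, another hydrogen, O6 and that methylene carbon. O6 carries C8 and H6, and those are the two hydrogens to watch, one on carbon and one on oxygen, on neighbouring atoms. The ketone `[O:2]=[C:1]1CCCC1` is cyclopentanone, a ring of five carbons. C1 is the ring carbon that carries O2 through a double bond, and its other two bonds go to ring methylene carbons. O2 carries no hydrogen. Neither molecule has a formal charge.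

Where does each hydrogen go? H8 passes from C8 to C1, and H6 passes from O6 to O2. C8-O6 rises to a double bond, and C1-O2 drops to a single bond. The methyl group and the ether oxygen have no bond on the list of changes, and neither do the ring's carbon-carbon bonds.

What is new on the right? In the aldehyde `COC[CH:8]=[O:6]`, C8 now carries one hydrogen and a double bond to O6, which has no hydrogen left. In the alcohol `[OH:2][CH:1]1CCCC1`, C1 now carries the former H8, and O2 now carries the former H6.

Barriers from the separated molecules, in electronic energy, in the gas phase, on geometries optimised at B3LYP-D3(BJ)/def2-SVP. This step's barrier reads 30.3 kcal/mol at B3LYP/def2-SVP and 23.6 kcal/mol at B3LYP-D3(BJ)/def2-SVP, a move by -6.7 kcal/mol. Its class, 75 steps computed alike, has a median of -5.2 kcal/mol for that change, with eight of ten from -6.8 kcal/mol to -4.2 kcal/mol: this step lies inside that span. The barrier at B3LYP/def2-SVP with the class's median added came within 1.6 kcal/mol of the barrier at B3LYP-D3(BJ)/def2-SVP in eight of ten or more of these steps: allow for as much on a next step of the class. For this step too the sum came within the allowance: 25.1 kcal/mol, 1.5 kcal/mol from its barrier at B3LYP-D3(BJ)/def2-SVP; taken as it is, the barrier at B3LYP/def2-SVP misses that at B3LYP-D3(BJ)/def2-SVP by 6.7 kcal/mol; this step is one of the 75 steps counted. B3LYP-D3(BJ)/def2-SVP puts this step's barrier too low: on the same geometries ωB97M-V/def2-TZVP gives 32.5 kcal/mol.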